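`[CH:7]#[CH:2].c1cncc([S:9][OH:4])c1>>c1cncc([S@:9]([CH:2]=[CH2:7])=[O:4])c1`

`[CH:7]#[CH:2].FC(F)[S:9][OH:4]>>FC(F)[S@@:9]([CH:2]=[CH2:7])=[O:4]`

Each of the two reactions drawn here, read from left to right, is a syn addition of a sulfenic acid to an alkyne over five centres, giving the vinyl sulfoxide.

The single change between the two structures is the group on S9. In the 3-pyridyl member, S9 is bonded to a carbon of a pyridine ring, with one ring carbon lying between that carbon and the ring nitrogen. In the difluoromethyl member, S9 is bonded to a carbon that carries two fluorines and one hydrogen. Everything else is shared. One partner is ethyne, with C2 and C7 joined by a triple bond. The other partner is the sulfenic acid, in which S9 holds O4 and O4 holds H4. In each reaction two bonds form and one breaks: C2-S9 forms, C7-H4 forms, and O4-H4 breaks. H4 thus passes from oxygen to carbon. C7-C2 is drawn as a double bond in the product. O4 stays on S9 and is drawn doubly bonded to it. The varied group sits directly on S9, an atom that gains a bond in the reaction, and none of its own bonds changes. Each product is a sulfoxide: S9 carries O4, the unchanged group and a vinyl group made of C2 and C7, with the former H4 on C7.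

The two barriers have the same kind of zero: the separated molecules; a gap is called only where it is larger than 1.0 kcal/mol; each structure is the one optimised in the gas phase, with the solvent model added by a single-point calculation; the numbers compared are electronic energies at B3LYP-D3(BJ)/def2-SVP.

In the gas phase the barrier is 8.1 kcal/mol for the 3-pyridyl member and 9.6 kcal/mol for the difluoromethyl member; between the two lies a gap of 1.5 kcal/mol, the 3-pyridyl member being the lower.

In a conductor-like polarizable continuum model of acetonitrile the calculation gives 11.7 kcal/mol for the 3-pyridyl member and 13.0 kcal/mol for the difluoromethyl member: the two lie 1.3 kcal/mol apart, and the 3-pyridyl member has the lower barrier.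

Set against the gas phase, the conductor-like model of acetonitrile moves the 3-pyridyl member's barrier by +3.6 kcal/mol and the difluoromethyl member's by +3.4 kcal/mol; the difluoromethyl member's barrier less the 3-pyridyl member's makes a gap of +1.5 kcal/mol before the change and of +1.3 kcal/mol after, a move of 0.2 kcal/mol.

Among 274 counted pairs that 197 reactions of the class form, 3.0 kcal/mol is the median size of a barrier's move and 0.3 kcal/mol that of a gap's; eight of ten gaps move by 0.8 kcal/mol or less; 119 of the pairs have a gap that is called in the gas phase: in the conductor-like model of acetonitrile the order is kept in 99 of these, turned round in none and too close to call in 20; this pair is one of those counted.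

If a further pair of this class is in question, the gap in the conductor-like model of acetonitrile is usually found within 0.8 kcal/mol of the gap in the gas phase; a single barrier is another matter: its median move, 3.0 kcal/mol, is at least twice the gap's, 0.3 kcal/mol; these numbers are on the change of medium alone, not on how true the continuum model is.

Worked on this pair: a move of 0.2 kcal/mol, within the allowance of 0.8 kcal/mol; and the order stands: the lower barrier is the 3-pyridyl member's in the gas phase and in the conductor-like model of acetonitrile.

How often such an estimate holds was counted on some computed cases of the class; for further cases it may hold less often.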